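Two bonds have to be made and two broken in `[CH3:7][OH:3].C/[N:8]=[CH:1]/CC1OCCO1>>[CH2:7]=[O:3].C[NH:8][CH2:1]CC1OCCO1`: H7-C1 and H3-N8 form, while H7-C7 and O3-H3 break. The step drawn here, read from left to right, is an uncatalysed transfer of two hydrogens from an alcohol to an imine. The alcohol, `[CH3:7][OH:3]`, is methanol: C7 carries three hydrogens, H7 among them, and is bonded to O3, which carries H3. No further carbon stands on C7, and the hydroxyl group is its one substituent. The imine, `C/[N:8]=[CH:1]/CC1OCCO1`, has its double bond between N8 and C1. N8 carries a methyl group. C1 carries one hydrogen and a methylene group, and this methylene links C1 to a ring. That ring is a cyclic acetal. It has five members, three carbons and two oxygens, and the carbon standing between the two oxygens is the one joined to the methylene group. Counted from C1, each ring oxygen lies three bonds away. Neither ring oxygen is bonded to a reacting atom, and no bond of the ring is among those that change.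

Each of the two hydrogens changes partner between the two molecules. H7 goes from carbon to carbon, from C7 to C1, and H3 goes from oxygen to nitrogen, from O3 to N8. The two atoms that give up a hydrogen are bonded to each other, and the two atoms that take one up are bonded to each other as well. On the alcohol side, C7-O3 rises to a double bond and gives formaldehyde, `[CH2:7]=[O:3]`, with two hydrogens left on C7 and none on O3. On the imine side, C1-N8 drops to a single bond and gives the amine `C[NH:8][CH2:1]CC1OCCO1`. In that product N8 bears the methyl group, C1 and the former H3, while C1 bears the former H7, another hydrogen and the methylene group, and C1 is now a methylene carbon as well. The methyl group on N8, the methylene link and the ring come through the step with their bonds as drawn.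

Counted from the complex of the two partners, the energies are electronic, at B3LYP-D3(BJ)/def2-SVP in the gas phase; how far a bond has come is measured by the share made of its change in Wiberg bond order from end to end of the path. The barrier comes to 32.5 kcal/mol, the reaction energy to +6.5 kcal/mol. The saddle point has H7-C1 at 1.53 Å (bond order 0.32), H3-N8 at 1.13 Å (bond order 0.62), H7-C7 at 1.28 Å (bond order 0.60) and O3-H3 at 1.38 Å (bond order 0.28). 50%: so far, on the mean, the four forming and breaking bonds have come at the saddle point; over 38 steps of the class, computed alike, the median is 52%, and the middle eight tenths run from 49% to 56%: this step lies at the lower edge of that span, within a point of its end. Halved at the median of their reaction energies, +2.2 kcal/mol, these steps show a median of 50% at the saddle points of the less uphill half and of 53% in the other half: in this class the bonds have come less far at the saddle points of the less uphill steps; this step is of the more uphill half. Three classes, computed alike and ordered by their median reaction energies, each with that median and, behind it, the median of how far the bonds have come at its saddle points: 31 steps of the kind a gas-phase insertion of a singlet carbene into the O-H bond of a single alcohol molecule: -60.7 kcal/mol, 59%; 75 steps of the kind a transfer of two hydrogens from formic acid to an imine, drawn as one step: -19.4 kcal/mol, 50%; this step's own class, 38 steps: +2.2 kcal/mol, 52%. Eight of ten or more of the steps of this step's class keep within 4 points of its median; allow for as much on a next step of the class; less far the less uphill that next step is.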